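A: Start with what is drawn. The reactant is `[H]/N=N/C(CN)=N/[H]`, with labels `[H]/N=[C:4](/[N:1]=[N:7]/[H])[CH2:5][NH2:9]`. C4 carries three things: an imino group, the azo unit that runs through N1 to N7, and the methylene carbon C5. C5 in turn bears the amino nitrogen N9, and H9 sits on N9.

B: And N7 is the outer nitrogen of the azo unit, with one hydrogen of its own. What has to happen?

A: N7-H9 forms, N9-H9 breaks and C5-C4 breaks. That leaves two fragments, `[CH2:5]=[NH:9]` and `N=[C:4]=[N:1][NH2:7]`. In the drawings C5-N9 rises to a double bond, C4-N1 rises to a double bond, and N1-N7 drops to a single bond.

B: Count the ring for me.

A: H9, N9, C5, C4, N1, N7. The reacting atoms form a ring of six atoms at the transition state.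

B: What would one say from the structures alone?

A: The forecaster reasoned that N7 should accept the hydrogen readily and that the azo double bond should shift easily toward C4. It thought that N9 would give up H9 willingly because it gains a double bond to C5. The forecaster argued that a carbon-carbon single bond must still be paid for and that the fragments would gain no special stabilisation, so the barrier was expected to be high, though softened by the heteroatoms.

B: And the sequence?

A: The forecaster expected the hydrogen to move off N9 before its new bond to N7 was made. It judged that the step would cost energy overall, and it guessed a central transition state. It also expected one continuous stage with no plateau on the way.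

B: Then walk the path. Conventions before numbers, please.

A: For the energies, the level is B3LYP-D3(BJ)/def2-SVP in the gas phase and the energies are given in electronic energy, unless something else is named; a barrier is counted from the minimum at the reactant end of the path. For the bonds, by bond order is meant the Wiberg bond order in the IAO basis.

B: Where do H9 and the two carbons stand at the reactant end of the stretch?

A: In the calculation, at 2% of the stretch of the path in which the bonds change the electronic energy at B3LYP-D3(BJ)/def2-SVP in the gas phase is 6.2 kcal/mol above the minimum at the reactant end of the path, with N7-H9 at 1.90 Å (bond order 0.07), N9-H9 at 1.02 Å (0.86), C5-C4 at 1.61 Å (0.90).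

B: Next I want the top of the climb. How high is it?

A: The path passes over a barrier in electronic energy above the minimum at the reactant end of the path at B3LYP-D3(BJ)/def2-SVP in the gas phase that comes to 35.4 kcal/mol. A single-point energy on the same geometry gives a barrier in electronic energy above the minimum at the reactant end of the path at ωB97M-V/def2-TZVP//B3LYP-D3(BJ)/def2-SVP in the gas phase that comes to 46.6 kcal/mol.

B: Against the number put forward beforehand?

A: The blind forecast of 40.0 kcal/mol for the barrier in electronic energy above the minimum at the reactant end of the path at B3LYP-D3(BJ)/def2-SVP in the gas phase was 4.6 kcal/mol too high.

B: Where on the stretch is that summit?

A: Computed, the transition state lies at 52% of the stretch of the path in which the bonds change. On its position, the blind forecast that the transition state would be central holds: judged by how far the bond changes have come, the transition state is central.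

B: How do the two bonds to H9 compare there?

A: At the transition state, N9-H9 and N7-H9 are about equally far along. Turning to the sequence: the blind forecast that N9-H9 would change before N7-H9 along the path stays open: the calculation does not settle it.

B: Now look beyond the summit. Which nitrogen has H9, and how far apart are C5 and C4?

A: On the product side, at 75% of the stretch of the path in which the bonds change the electronic energy at B3LYP-D3(BJ)/def2-SVP in the gas phase is 26.2 kcal/mol above the minimum at the reactant end of the path, with N7-H9 at 1.04 Å (bond order 0.77), N9-H9 at 1.64 Å (0.15), C5-C4 at 2.25 Å (0.15).

B: Any pause anywhere along the way?

A: As to the shape of the profile, the blind forecast that the path would run in one stage holds: the path has a single stage.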